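`O=c1o[cH:9][c:8](C(F)(F)F)[cH:3][cH:1]1.[CH:5]#[CH:2]>>O=C1O[C@@H:9]2[C:8](C(F)(F)F)=[CH:3][C@H:1]1[CH:5]=[CH:2]2`

`O=c1o[cH:9][c:8](C(F)(F)F)[cH:3][cH:1]1.COB(OC)[C:5]#[CH:2]>>COB(OC)[C:5]1=[CH:2][C@@H:9]2OC(=O)[C@H:1]1[CH:3]=[C:8]2C(F)(F)F`

As drawn, from left to right, either reaction is a Diels-Alder reaction of a 2-pyrone with an alkyne.

The single change between the two structures stands on C5 of the alkyne: the hydrogen member carries a hydrogen atom there, and the dimethoxyboryl member carries a boron atom with two methoxy groups. The other partner is the same pyrone in both members, a six-membered ring that holds the ring oxygen, a carbonyl carbon next to it, and the four carbons C1, C3, C8 and C9. C1 stands next to the carbonyl carbon, C9 stands next to the ring oxygen, and C8 bears a trifluoromethyl group. The alkyne carbons are C5 and C2, and C2 bears a hydrogen atom in both members. In both reactions two bonds form, C1-C5 and C9-C2, and no bond breaks in the step as drawn. C5-C2 drops from a triple to a double bond, C1-C3 and C8-C9 drop to single bonds, and C3-C8 rises to a double bond. The changed group therefore stands directly on an atom that gains a bond: C5, which binds C1. Each product is a bicyclic lactone with C1 and C9 as bridgeheads, linked by three bridges: C3 and C8, C5 and C2, and the carbonyl carbon with the ring oxygen. In the product of the dimethoxyboryl member, the boryl group remains on C5, next to bridgehead C1.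

One set of geometries, from B3LYP-D3(BJ)/def2-SVP, serves both levels; the zero of both barriers is the separated molecules; electronic energy and the gas phase apply to every barrier here; a gap is called only where it is larger than 1.0 kcal/mol.

The hydrogen member comes to a barrier of 18.4 kcal/mol at B3LYP-D3(BJ)/def2-SVP, the dimethoxyboryl member to one of 13.2 kcal/mol; the gap is 5.2 kcal/mol, and the lower barrier is the dimethoxyboryl member's.

The barriers at B3LYP-D3(BJ)/def2-TZVP are 21.5 kcal/mol for the hydrogen member and 17.8 kcal/mol for the dimethoxyboryl member; the dimethoxyboryl member's is the lower by 3.7 kcal/mol.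

Set against B3LYP-D3(BJ)/def2-SVP, B3LYP-D3(BJ)/def2-TZVP moves the hydrogen member's barrier by +3.1 kcal/mol and the dimethoxyboryl member's by +4.6 kcal/mol; with its sign, as the dimethoxyboryl member's barrier less the hydrogen member's, the gap reads -5.2 kcal/mol and then -3.7 kcal/mol: a move of 1.5 kcal/mol.

Among 533 counted pairs that 315 reactions of the class form, a single barrier moves by a median of 3.7 kcal/mol, the gap of a pair by a median of 0.5 kcal/mol, signs left aside; eight of ten gaps stay within 1.0 kcal/mol; among the 344 pairs with a called gap at B3LYP-D3(BJ)/def2-SVP the order is the same at B3LYP-D3(BJ)/def2-TZVP for 296, the other way round for none and too close to call for 48; this pair is among those counted.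

Where a further pair of the class comes in, the estimate of the gap at B3LYP-D3(BJ)/def2-TZVP is the gap at B3LYP-D3(BJ)/def2-SVP, to within 1.0 kcal/mol in eight cases of ten; against a gap's 0.5 kcal/mol, a barrier's own median move is 3.7 kcal/mol: twice as much or more; none of these numbers says how accurate either level is.

The gap of this pair moves by 1.5 kcal/mol, which lies beyond the 1.0 kcal/mol that covers eight cases of ten; and the order stands: the lower barrier is the dimethoxyboryl member's at B3LYP-D3(BJ)/def2-SVP and at B3LYP-D3(BJ)/def2-TZVP.

How often such an estimate holds was counted on some computed cases of the class; for further cases it may hold less often.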